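The question is which bonds are made and broken in `C[C:8]#[N+:5][CH2-:2].C1CC1[N:1]=[CH2:4]>>C[C:8]1=[N:5][CH2:2][N:1](C2CC2)[CH2:4]1`, how high the barrier of this step stands, and what margin to keep on a further step of its class. As drawn, from left to right, this step is a 1,3-dipolar cycloaddition of a nitrile ylide to an imine. Two bonds have to be made, C8-C4 and C2-N1, and no bond has to break outright: C4-N1 drops to a single bond. The ylide `[CH2-:2][N+:5]#[C:8]C` offers three reacting atoms in a chain: C8 carries a methyl group and is triple-bonded to N5, which bears the formal positive charge, and N5 is singly bonded to C2, a methylene end with the formal negative charge. The imine `[CH2:4]=[N:1]C1CC1` brings a double bond between C4, a methylene end, and N1, which carries a cyclopropyl group. New in the product `C[C:8]1=[N:5][CH2:2][N:1](C2CC2)[CH2:4]1` is a five-membered ring of C8, N5, C2, N1 and C4, with a double bond from C8 to N5, three single bonds at N1, and no formal charges. One level throughout, B3LYP-D3(BJ)/def2-SVP, geometries and harmonic frequencies included; 298.15 K, ideal gases at 1 atm each; in this class two molecules meet at the saddle point; each barrier is taken from the separated molecules. From electronic to Gibbs free energy a barrier adds three changes: zero-point energy, thermal enthalpy, and entropy times minus the temperature. In free energy the barrier of this step reads 18.4 kcal/mol, in electronic energy 5.0 kcal/mol: they differ by the correction, +13.4 kcal/mol. The entropy term alone comes to +12.5 kcal/mol: at the saddle point two molecules move as one unit, and free motion has turned into vibration. 30 steps of the class are counted: their median correction is +13.4 kcal/mol, and four of five run from +12.9 kcal/mol to +14.8 kcal/mol; this step's correction lies inside that range. A margin of 1.4 kcal/mol around the electronic barrier plus 13.4 kcal/mol took in at least four in five of these steps: keep it for a further step. 5.0 kcal/mol plus 13.4 kcal/mol makes 18.4 kcal/mol; computed: 18.4 kcal/mol; the gap, 0.0 kcal/mol, lies inside the margin.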